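In `CC(=O)[N:7]=[S@:6](c1ccccc1)[CH2:3][C:9](C(F)F)=[CH2:5]>>CC(=O)[N:7]([CH2:5][C:9](C(F)F)=[CH2:3])[S:6]c1ccccc1`, the bond C5-N7 has to form and the bond C3-S6 has to break. The step drawn here, read from left to right, is a [2,3] rearrangement of an allyl sulfilimine to an N-allyl sulfenamide. In the reactant, S6 carries the phenyl ring, the doubly bonded N7 and the methylene carbon C3, and N7 carries the acetyl group. C3 is joined to C9, which bears the difluoromethyl group and the terminal methylene carbon C5. The drawing therefore holds an open chain of atoms, N7, S6, C3, C9, C5, and the new bond joins its two ends. In the product, N7 bears the acetyl group, S6 and C5, while S6 keeps the phenyl ring and its bond to N7. The allyl unit ends up reversed: C9-C3 rises to a double bond and C5-C9 drops to a single bond. S6-N7 also drops to a single bond. What, then, is the barrier of this step? From which point is it counted, how far does the number depend on the level of theory, and what does a continuum medium do to it?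

What follows is electronic energy at ωB97M-V/def2-TZVP on geometries from B3LYP-D3(BJ)/def2-SVP in the gas phase, with each barrier counted from the reactant at its lowest located minimum, wherever nothing else is named. In the calculation, the saddle point carries a 17.8 kcal/mol barrier in electronic energy above the reactant at its lowest located minimum at ωB97M-V/def2-TZVP//B3LYP-D3(BJ)/def2-SVP in the gas phase. The starting point of the count can also be placed elsewhere, since the path through the saddle point has a minimum of its own at its reactant end. Read from that point, the same saddle point carries an 11.0 kcal/mol barrier in electronic energy above the minimum at the reactant end of the path at ωB97M-V/def2-TZVP//B3LYP-D3(BJ)/def2-SVP in the gas phase.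

The level of theory is the next thing to vary, with the structures held fixed. The calculation then finds that one set of structures, the saddle point and the minima on both sides as optimised at B3LYP-D3(BJ)/def2-SVP, gives a barrier in electronic energy above the reactant at its lowest located minimum in the gas phase of 11.7 kcal/mol at B3LYP-D3(BJ)/def2-SVP, 15.4 kcal/mol at PBE0-D3(BJ)/def2-TZVP, 16.8 kcal/mol at ωB97X-D/6-311+G(d,p) and 17.8 kcal/mol at ωB97M-V/def2-TZVP. Each of two of these values can be set against the level of the geometries themselves. Here, going from B3LYP-D3(BJ)/def2-SVP to PBE0-D3(BJ)/def2-TZVP//B3LYP-D3(BJ)/def2-SVP, in electronic energy in the gas phase, raises the barrier, counted from the reactant at its lowest located minimum, by 3.7 kcal/mol. Likewise, going from B3LYP-D3(BJ)/def2-SVP to ωB97X-D/6-311+G(d,p)//B3LYP-D3(BJ)/def2-SVP, in electronic energy in the gas phase, raises the barrier, counted from the reactant at its lowest located minimum, by 5.1 kcal/mol.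

What remains is the medium around the molecule. Two media enter the calculation, each through two continuum models. The barrier, counted from the reactant at its lowest located minimum, moves by 0.1 kcal/mol on the way from the gas phase into a conductor-like polarizable continuum model of acetonitrile, at B3LYP-D3(BJ)/def2-SVP, in electronic energy: the two values count as about the same; the barrier, counted from the reactant at its lowest located minimum, moves by 0.7 kcal/mol on the way from the gas phase into the SMD (solvation model based on density) continuum model of acetonitrile, at B3LYP-D3(BJ)/def2-SVP, in electronic energy: the two values count as about the same. For the other medium, the barrier, counted from the reactant at its lowest located minimum, moves by 0.0 kcal/mol on the way from the gas phase into a conductor-like polarizable continuum model of toluene, at B3LYP-D3(BJ)/def2-SVP, in electronic energy: the two values count as about the same; the barrier, counted from the reactant at its lowest located minimum, moves by 0.8 kcal/mol on the way from the gas phase into the SMD (solvation model based on density) continuum model of toluene, at B3LYP-D3(BJ)/def2-SVP, in electronic energy: the two values count as about the same.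

Where does the step lead? The step has a reaction energy that comes to -31.0 kcal/mol in electronic energy between the minima at the two ends of the path at ωB97M-V/def2-TZVP//B3LYP-D3(BJ)/def2-SVP in the gas phase. The same path also shows a reaction energy that comes to -39.3 kcal/mol in electronic energy between the minima at the two ends of the path at B3LYP-D3(BJ)/def2-SVP in the gas phase.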